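How high is the barrier for this hydrogen loss, and what exactly does that number count?

Start with the drawing: `CN1[CH2:1][CH:9]=[C:3](C(C)(C)C)[CH2:8]1>>Cn1[cH:1][cH:9][c:3](C(C)(C)C)[cH:8]1.[H][H]`. C1 and C8 each carry one of the leaving hydrogens, H1 on C1 and H8 on C8, and both carbons are bonded to the ring nitrogen, which bears a methyl group. C1 is joined to C9, C9 is double-bonded to C3, and C3, which bears the tert-butyl group, is joined to C8.

As drawn, from left to right, this step is a loss of dihydrogen from a five-membered ring (a 1,4-elimination across the ring).

Reading the two sides against each other, H1-C1 and C8-H8 break and H1-H8 forms. C1-C9 and C3-C8 each rise to a double bond, and C9-C3 drops to a single bond.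

Before any calculation, the forecaster reasoned that the transition state would be tight, with H1-C1 and C8-H8 stretched at once. It reasoned that nothing would stabilize this strongly and that the nitrogen lone pair could not lower the barrier much. For the overall energy, the forecaster reasoned that the gain from forming this five-membered nitrogen ring would be smaller than for a benzene ring. It reasoned that the new H1-H8 bond would only partly repay the two bonds lost. It expected the step to end uphill in electronic energy.

Now for the numbers, and be patient with them: there is one saddle point throughout, and only the accounting differs from figure to figure. Barriers are counted from the reactant at its lowest located minimum; unless something else is named they are given in electronic energy, in the gas phase, at ωB97M-V/def2-TZVP//B3LYP-D3(BJ)/def2-SVP.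

The reference figure here is a 47.9 kcal/mol barrier in electronic energy above the reactant at its lowest located minimum at ωB97M-V/def2-TZVP//B3LYP-D3(BJ)/def2-SVP in the gas phase. The blind forecast of 48.0 kcal/mol for the barrier in electronic energy above the reactant at its lowest located minimum at ωB97M-V/def2-TZVP//B3LYP-D3(BJ)/def2-SVP in the gas phase came out 0.1 kcal/mol too high, which counts as a hit.

Now climb the ladder of energy kinds, one rung at a time. The first rung is a 43.3 kcal/mol barrier in electronic energy with zero-point energy above the reactant at its lowest located minimum at ωB97M-V/def2-TZVP//B3LYP-D3(BJ)/def2-SVP in the gas phase.

The enthalpy of activation is the heat content of the saddle point minus that of the reactant, which adds thermal motion and the pressure-volume term to the zero-point picture.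

The next rung is a 43.0 kcal/mol barrier in enthalpy above the reactant at its lowest located minimum at ωB97M-V/def2-TZVP//B3LYP-D3(BJ)/def2-SVP in the gas phase. After it stands a 43.7 kcal/mol barrier in free energy (harmonic, 1 atm) above the reactant at its lowest located minimum at ωB97M-V/def2-TZVP//B3LYP-D3(BJ)/def2-SVP in the gas phase. A change of standard state gives a 43.7 kcal/mol barrier in free energy (harmonic, 1 M) above the reactant at its lowest located minimum at ωB97M-V/def2-TZVP//B3LYP-D3(BJ)/def2-SVP in the gas phase. The treatment of low modes gives a 43.7 kcal/mol barrier in free energy (low modes after Grimme, 1 atm) above the reactant at its lowest located minimum at ωB97M-V/def2-TZVP//B3LYP-D3(BJ)/def2-SVP in the gas phase. With both changes in place, the calculation has a 43.7 kcal/mol barrier in free energy (low modes after Grimme, 1 M) above the reactant at its lowest located minimum at ωB97M-V/def2-TZVP//B3LYP-D3(BJ)/def2-SVP in the gas phase.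

There is also the question of where the count begins. The minimum at the reactant end of the path is a starting point of its own. For that point the calculation has a 48.0 kcal/mol barrier in electronic energy above the minimum at the reactant end of the path at ωB97M-V/def2-TZVP//B3LYP-D3(BJ)/def2-SVP in the gas phase.

Finally, look at where the step leads. The path ends with a reaction energy in electronic energy between the minima at the two ends of the path at ωB97M-V/def2-TZVP//B3LYP-D3(BJ)/def2-SVP in the gas phase that comes to 5.6 kcal/mol. The geometry method on its own gives a reaction energy in electronic energy between the minima at the two ends of the path at B3LYP-D3(BJ)/def2-SVP in the gas phase that comes to 3.8 kcal/mol. Then comes a reaction energy in electronic energy between the separate, relaxed molecules of the two sides at ωB97M-V/def2-TZVP//B3LYP-D3(BJ)/def2-SVP in the gas phase that comes to 7.2 kcal/mol. The blind forecast of 3.0 kcal/mol for the reaction energy in electronic energy between the separate, relaxed molecules of the two sides at ωB97M-V/def2-TZVP//B3LYP-D3(BJ)/def2-SVP in the gas phase came out 4.2 kcal/mol too low.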